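`CCC(=O)[N-:7][N+:2](C)=[CH2:5].c1csc([C:1]#[CH:9])c1>>CCC(=O)[N:7]1[N:2](C)[CH2:5][CH:9]=[C:1]1c1cccs1`

`CCC(=O)[N-:7][N+:2](C)=[CH2:5].COC[C:1]#[CH:9]>>CCC(=O)[N:7]1[N:2](C)[CH2:5][CH:9]=[C:1]1COC`

The two reactions drawn here belong to one class: read from left to right, each is a 1,3-dipolar cycloaddition of an azomethine imine to an alkyne.

The single change between the two structures lies on C1 of the alkyne: the 2-thienyl member carries a thiophene ring there, bound through the ring carbon next to sulfur, and the methoxymethyl member carries a methylene carbon that bears a methoxy group. The azomethine imine is the same molecule in both reactions. Its central atom, N2, has a positive formal charge, bears a methyl group and is double-bonded to the methylene carbon C5. N2 is also singly bonded to N7, which has a negative formal charge and bears a propanoyl group. The alkyne is terminal in both reactions: C9 carries a hydrogen atom and is triply bonded to C1. Two bonds form, C5-C9 and N7-C1, and no bond is drawn as broken. C5-N2 drops to a single bond, and C9-C1 is a double bond in the product. The varied group stands directly on C1, an atom that gains a bond to N7, and it is one atom away from C9. Each product is a neutral five-membered ring with two adjacent nitrogen atoms. The ring runs through N7, N2, C5, C9 and C1, and every substituent named above stays on its atom.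

Gaps of 1.0 kcal/mol or less are left uncalled; every barrier below is an electronic energy at B3LYP-D3(BJ)/def2-SVP; both media use one set of geometries, optimised in the gas phase; the two barriers have the same kind of zero: the separated molecules.

In the gas phase the barrier is 5.0 kcal/mol for the 2-thienyl member and 6.4 kcal/mol for the methoxymethyl member; between the two lies a gap of 1.4 kcal/mol, the 2-thienyl member being the lower.

For the 2-thienyl member the barrier in a conductor-like polarizable continuum model of toluene is 6.0 kcal/mol, for the methoxymethyl member it is 7.6 kcal/mol: the 2-thienyl member has the lower barrier, by 1.6 kcal/mol.

Set against the gas phase, the conductor-like model of toluene moves the 2-thienyl member's barrier by +1.0 kcal/mol and the methoxymethyl member's by +1.2 kcal/mol; taken as the methoxymethyl member's barrier less the 2-thienyl member's, the gap is +1.4 kcal/mol in the gas phase and +1.6 kcal/mol in the conductor-like model of toluene, a move of 0.2 kcal/mol.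

Among 57 counted pairs that 70 reactions of the class form, the median size of a barrier's move is 1.3 kcal/mol, that of a gap's move 0.2 kcal/mol; 0.5 kcal/mol or less is the move of eight gaps in ten; the order that is called in the gas phase, in 42 pairs, stands in the conductor-like model of toluene in 38, is turned round in none and is too close to call in 4; the count takes in this pair too.

With a further pair of the class in view, the gap in the conductor-like model of toluene is estimated as the gap in the gas phase, plus or minus 0.5 kcal/mol in eight cases of ten; a single barrier is another matter: its median move, 1.3 kcal/mol, is at least twice the gap's, 0.2 kcal/mol; the 0.5 kcal/mol comes from the spread of the gaps' moves and says nothing of the error of the continuum model.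

Here the gap moves by 0.2 kcal/mol, which is within the allowance of 0.5 kcal/mol; and the order stands: the lower barrier is the 2-thienyl member's in the gas phase and in the conductor-like model of toluene.

How often such an estimate holds was counted on some computed cases of the class; for further cases it may hold less often.

Outside that comparison, on the same geometries, the more reliable ωB97M-V/def2-TZVP gives gas-phase barriers of 12.0 kcal/mol for the 2-thienyl member and 11.6 kcal/mol for the methoxymethyl member. By those values the two barriers are too close to rank. In toluene, by the same solvent shifts as above, they become 13.0 kcal/mol for the 2-thienyl member and 12.8 kcal/mol for the methoxymethyl member, so there the two barriers are too close to rank.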